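What sits at the reacting atoms? The organic azide `Clc1ccc([N:4]=[N+:3]=[N-:1])cc1` holds a chain of three nitrogens, N4, N3 and N1. N4 bears a phenyl ring with chlorine para to it, N3 in the middle of the chain carries a formal plus charge, and N1 at the free end carries a formal minus charge. The partner `Fc1cc(F)cc([C:9]#[N:2])c1` holds a cyano group, C9 triply bonded to N2. C9 bears a phenyl ring with fluorine at both meta positions, and N2 is the free end of the group.

What stands on the other side? Two molecules have become one, `Fc1cc(F)cc(-[c:9]2[n:4](-c3ccc(Cl)cc3)[n:3][n:1][n:2]2)c1`, and its new five-membered ring consists of C9, N4, N3, N1 and N2: one carbon and four nitrogens.

The step drawn here, read from left to right, is a 1,3-dipolar cycloaddition of an organic azide to a cyano group.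

Which bonds are new? Two bonds form. N4-C9 joins the substituted nitrogen of the azide to the carbon of the cyano group. N1-N2 joins the free end of the azide to the free end of the cyano group.

Which bonds are gone? The drawing breaks none. C9-N2 is a triple bond on the left and a ring bond on the right. N3-N1 belongs to the open azide chain on the left and to the ring on the right.

What stands at the reacting atoms now? The formal charges of N3 and N1 are absent from the product as drawn. The chlorine-bearing ring and the fluorine-bearing ring stand on neighbouring ring atoms, N4 and C9.

Throughout this class two molecules become one; the level is B3LYP-D3(BJ)/def2-SVP in the gas phase, for geometries and harmonic frequencies too; a reaction energy here is the product side's energy less the reactant side's, taken between the separate, relaxed molecules of the two sides.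

This step's reaction energy is -28.5 kcal/mol in electronic energy and -24.9 kcal/mol with zero-point energy: a correction of +3.6 kcal/mol.

Zero-point energy is what vibrations hold even at absolute zero, and the correction is its change from the reactant side to the product side; two molecules end as one, so free motion has turned into further vibrations, and the product side holds more zero-point energy.

Over all 30,156 computed steps in which two molecules become one, whatever their class, none larger than 28 non-hydrogen atoms, the corrections centre on a median of +4.5 kcal/mol, with four in five between +3.4 kcal/mol and +5.6 kcal/mol; without a class to go by, the rule by the count of molecules gives the estimate: the electronic reaction energy plus 4.5 kcal/mol, with a margin of 1.1 kcal/mol. That margin comes from the classes counted, most of them cycloadditions, and holds less often outside them.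

+4.0 kcal/mol is the median correction of 31 counted steps of this one class; four in five of them lie from +3.8 kcal/mol to +4.3 kcal/mol; this step's own correction lies under that range.

The reaction energy with zero-point energy of a further step of this class is estimated as its electronic reaction energy plus 4.0 kcal/mol, the margin being 0.3 kcal/mol (how far that range reaches from its median: at least four in five of the counted steps stay within that margin); what the margin covers is the correction's spread, not the error of a reaction energy.

On this step, by the count of molecules alone, -28.5 kcal/mol plus 4.5 kcal/mol gives -24.0 kcal/mol, which lies 0.9 kcal/mol from the computed -24.9 kcal/mol: inside the count's margin of 1.1 kcal/mol.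

The class's rule yields -28.5 kcal/mol plus 4.0 kcal/mol, that is -24.5 kcal/mol, and leaves 0.4 kcal/mol to the computed -24.9 kcal/mol: outside the class's margin of 0.3 kcal/mol; the nearer estimate is the class's.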